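`CC[N+:3](=[CH2:6])[O-:4].FC(F)(F)[C:9]1=[CH:8]CCC1`

Two bonds have to be made, C6-C8 and O4-C9, in the step `CC[N+:3](=[CH2:6])[O-:4].FC(F)(F)[C:9]1=[CH:8]CCC1>>CC[N:3]1[CH2:6][C@@H:8]2CCC[C@:9]2(C(F)(F)F)[O:4]1`. In the same step C6-N3 drops to a single bond, and C8-C9 drops to a single bond.

C6 is the methylene end of the left-hand molecule. That molecule carries an ethyl group and a formal positive charge on N3, and a formal negative charge on O4. C9 is the ring carbon that bears the trifluoromethyl group, and C8 is the other carbon of the double bond, with one hydrogen on it. In the product, N3, C6, C8, C9 and O4 make up a new five-membered ring, fused to the five-membered carbocycle of the right-hand molecule. The ethyl group is still on N3, and the trifluoromethyl group is still on C9.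

As drawn, from left to right, this step is a 1,3-dipolar cycloaddition of a nitrone to an alkene.

The ring that holds the reacting double bond sits under the dipole's middle atom, and the group on that ring's reacting carbon points away from that atom.

At which level was the geometry found? The saddle point and the minima on both sides were optimised at B3LYP-D3(BJ)/def2-SVP in gas phase, and at the saddle point the reacting atoms form a ring of five atoms. Every other level below is a single point on those geometries.

What does the dispersion term do to the barrier? The energies need a convention for this question and the ones behind it. Unless something else is named, an energy here is an electronic energy at B3LYP-D3(BJ)/def2-SVP in the gas phase and a barrier is counted from the separated molecules. At B3LYP-D3(BJ)/def2-SVP, in electronic energy, the D3(BJ) dispersion term lowers the barrier, counted from the separated molecules, by 9.0 kcal/mol.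

How far does the barrier shift when the level changes and the geometries stay as they are? With the basis set changed alone, from B3LYP-D3(BJ)/def2-SVP to B3LYP-D3(BJ)/def2-TZVP//B3LYP-D3(BJ)/def2-SVP the barrier, counted from the separated molecules, rises by 7.1 kcal/mol; both barriers are in electronic energy in the gas phase. Another functional on that same basis set comes next, and from B3LYP-D3(BJ)/def2-SVP to PBE0-D3(BJ)/def2-TZVP//B3LYP-D3(BJ)/def2-SVP the barrier, counted from the separated molecules, rises by 5.2 kcal/mol; both barriers are in electronic energy in the gas phase. A third functional enters the calculation with two basis sets. On one of them, from B3LYP-D3(BJ)/def2-SVP to ωB97X-D/6-311+G(d,p)//B3LYP-D3(BJ)/def2-SVP the barrier, counted from the separated molecules, rises by 6.6 kcal/mol; both barriers are in electronic energy in the gas phase. On the other, from B3LYP-D3(BJ)/def2-SVP to ωB97X-D/def2-SVP//B3LYP-D3(BJ)/def2-SVP the barrier, counted from the separated molecules, rises by 2.3 kcal/mol; both barriers are in electronic energy in the gas phase.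

How high, then, is the barrier itself at each of these levels? With the saddle point and the minima on both sides kept as optimised at B3LYP-D3(BJ)/def2-SVP, the barrier in electronic energy above the separated molecules in the gas phase comes to 6.3 kcal/mol at B3LYP-D3(BJ)/def2-SVP, 15.3 kcal/mol at B3LYP/def2-SVP, 13.4 kcal/mol at B3LYP-D3(BJ)/def2-TZVP, 11.5 kcal/mol at PBE0-D3(BJ)/def2-TZVP, 12.9 kcal/mol at ωB97X-D/6-311+G(d,p) and 8.6 kcal/mol at ωB97X-D/def2-SVP.

What remains is the energy of the whole step, from the two separate reactants to the ring product. What does that come to, level by level? The step shows a reaction energy of -34.7 kcal/mol at B3LYP-D3(BJ)/def2-SVP in the gas phase, in electronic energy, between the separate, relaxed molecules of the two sides. Next stands a reaction energy of -26.9 kcal/mol at B3LYP/def2-SVP//B3LYP-D3(BJ)/def2-SVP in the gas phase, in electronic energy, between the separate, relaxed molecules of the two sides. Then comes a reaction energy of -26.1 kcal/mol at B3LYP-D3(BJ)/def2-TZVP//B3LYP-D3(BJ)/def2-SVP in the gas phase, in electronic energy, between the separate, relaxed molecules of the two sides. The calculation continues with a reaction energy of -35.1 kcal/mol at PBE0-D3(BJ)/def2-TZVP//B3LYP-D3(BJ)/def2-SVP in the gas phase, in electronic energy, between the separate, relaxed molecules of the two sides. The third functional brings a reaction energy of -35.9 kcal/mol at ωB97X-D/6-311+G(d,p)//B3LYP-D3(BJ)/def2-SVP in the gas phase, in electronic energy, between the separate, relaxed molecules of the two sides. On its other basis set the step shows a reaction energy of -41.5 kcal/mol at ωB97X-D/def2-SVP//B3LYP-D3(BJ)/def2-SVP in the gas phase, in electronic energy, between the separate, relaxed molecules of the two sides.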